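In `CC(=O)N(C)[C@@H:7]1[CH2:3][C@H:10]2[CH:6]=[CH:11][C@@H:5]1[CH:4]=[CH:8]2>>CC(=O)N(C)[CH:7]=[CH2:3].[cH:10]1[cH:6][cH:11][cH:5][cH:4][cH:8]1`, start from C10-C3 and C5-C7: which bonds must be made, and which broken? The step drawn here, read from left to right, is a retro-Diels-Alder loss of an alkene from a bicyclooctadiene to an arene.

Both of those bonds break, and you will find no two atoms that stood apart ending up bonded. What are you looking at on the left? It is a bicyclic skeleton of eight carbons: the bridgeheads C10 and C5, each carrying one hydrogen, are linked by three two-carbon bridges. Two of these bridges, C6-C11 and C4-C8, are drawn as double bonds. The third is saturated and consists of C3 and C7. C3 is a methylene carbon joined to C10. C7 carries one hydrogen, is joined to C5 and bears the amide nitrogen, which also holds a methyl group and an acetyl group. And what do you find on the right? There are two separate molecules. One is the amide, where C7-C3 rises to a double bond, giving a vinyl group on nitrogen with a methylene end at C3. The other is benzene, a six-membered ring of C10, C6, C11, C5, C4 and C8, each with one hydrogen. In that ring, C10-C6, C10-C8, C11-C5 and C5-C4 gain double-bond character.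

One set of geometries, optimised at B3LYP-D3(BJ)/def2-SVP, serves both levels; electronic energies in the gas phase are used throughout; by reaction energy is meant the difference between the separate, relaxed molecules of the two sides. The reaction energy of this step is -12.2 kcal/mol at B3LYP-D3(BJ)/def2-SVP, -18.4 kcal/mol at B3LYP-D3(BJ)/def2-TZVP: a shift of -6.2 kcal/mol. Over 149 counted steps of this class, the shift has a median of -6.1 kcal/mol, eight of ten from -6.6 kcal/mol to -5.8 kcal/mol; this step, one of those counted, lies inside that span. For a further step in this class, the reaction energy at B3LYP-D3(BJ)/def2-TZVP is estimated as the one at B3LYP-D3(BJ)/def2-SVP less 6.1 kcal/mol, give or take 0.5 kcal/mol, that span's farthest reach from its median; the margin is on the shift between the two levels alone, not on how accurate either level is. For this step the rule yields -12.2 kcal/mol less 6.1 kcal/mol, that is -18.3 kcal/mol; the calculation at B3LYP-D3(BJ)/def2-TZVP has -18.4 kcal/mol, 0.1 kcal/mol away, inside the margin. This step's reaction energy is better taken from ωB97M-V/def2-TZVP, which on the same geometries gives -7.2 kcal/mol.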